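What could the forecaster see, and what not? It could see the drawn structures, the list of bonds that change, and the method to be used. It could see no energy, no length and no bond order of the saddle point.

The structures are quickly read. The reactant `C[C@@H:3]([CH:2]=O)[CH2:9][C:7]#N` carries a formyl group and a methyl group on C3, and a methylene carbon, C9, that links C3 to the cyano carbon C7. The products are propene, `C[CH:3]=[CH2:9]`, and `N#[C:7][CH:2]=O`. To get there, C2-C7 forms, C3-C2 breaks and C9-C7 breaks. Between C3 and C9 a single bond is drawn on the left and a double bond on the right. The reacting atoms C2, C3, C9 and C7 form a ring of four atoms at the transition state.

How high should such a barrier be? The forecaster reasoned that a four-centre exchange of carbon-carbon bonds in a saturated chain is orbitally disfavoured. It reasoned that neither a lone pair nor a conjugated system is there to relay electrons around the ring, so the barrier would be very high. It thought that the cyano group might help somewhat by accepting the incoming formyl carbon. Which breaking bond should be the more stretched? The forecaster argued that the carbonyl group would stabilise radical or anionic character on C2 as that carbon leaves C3, so it expected C3-C2 to be stretched beyond C9-C7; the anionic part of that premise is probably mistaken, since C2 is the carbonyl carbon itself and an acyl anion's lone pair is not conjugated with the C=O. Where on the path should the saddle point lie? The forecaster judged that the step would cost energy overall, so it expected a late transition state with both breaking bonds well past their normal lengths.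

What has to be known next is the geometry, taken bond by bond. The bond to the formyl carbon starts as C3-C2 measuring 1.52 Å at the reactant end of the path, and the optimised saddle point has C3-C2 measuring 1.77 Å at the transition state. On this distance, the forecast of 2.25 Å for C3-C2 came out 0.48 Å too long. And the bond to the cyano carbon? It begins as C9-C7 measuring 1.47 Å at the reactant end of the path and is found as C9-C7 measuring 2.07 Å at the transition state. The forecast of 2.10 Å for C9-C7 came out 0.03 Å too long, which counts as a hit. But the guess that C3-C2 would be stretched beyond C9-C7 does not hold. The new bond appears as C2-C7 measuring 1.77 Å.

Lengths alone do not tell how far each bond has changed. A convention is needed for that: by bond order is meant the Wiberg bond order in the IAO basis, by charge the IAO charge, at B3LYP-D3(BJ)/def2-SVP. In these terms C3-C2 has covered 38% of the way to its product bond order at the transition state, while C9-C7 has covered 70% of the way to its product bond order. For the forming bond, C2-C7 has covered 60% of the way to its product bond order. Across the set, on average the three forming and breaking bonds stand at 56% of their change in bond order. As to the place of the saddle point on the path, the blind forecast that the transition state would be late does not hold: the saddle point is central.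

How high is the climb? Its terms come before the number: the level is M06-2X/def2-TZVP//B3LYP-D3(BJ)/def2-SVP in the gas phase and the energies are given in electronic energy, unless something else is named; a barrier is counted from the minimum at the reactant end of the path. The calculation gives a barrier in electronic energy above the minimum at the reactant end of the path at M06-2X/def2-TZVP//B3LYP-D3(BJ)/def2-SVP in the gas phase that comes to 87.5 kcal/mol. Against that value, the blind forecast of 78.0 kcal/mol for the barrier in electronic energy above the minimum at the reactant end of the path at M06-2X/def2-TZVP//B3LYP-D3(BJ)/def2-SVP in the gas phase came out 9.5 kcal/mol too low.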